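`C[C@@H:7]1[CH2:3][C:8](c2c(F)c(F)c(F)c(F)c2F)=[N:9]1>>C/[CH:7]=[N:9]/[C:8](c1c(F)c(F)c(F)c(F)c1F)=[CH2:3]`

`C[Si](C)(C)[C:8]1=[N:9][C@@H:7](C)[CH2:3]1>>C[Si](C)(C)[C:8](=[CH2:3])/[N:9]=[CH:7]/C`

Each of the two reactions drawn here, read from left to right, is a four-electron ring opening of a 1-azetine.

The ring and the bond that breaks stay the same in both reactions. Each starting material is a small four-membered ring of three carbons and one nitrogen. Going round it, C3 is a plain methylene carbon, C7 carries a methyl group and one hydrogen, N9 is the ring nitrogen, and C8 is the imine carbon, double-bonded to N9. In both the pentafluorophenyl member and the trimethylsilyl member, one bond breaks: C3-C7. Nothing new is joined to anything, and the ring simply opens into a chain. The remaining changes are shifts within the existing links. C3-C8 rises to a double bond, N9-C7 rises to a double bond, and C8-N9 drops to a single bond.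

One group changes from one member to the other, and it stands on C8. The pentafluorophenyl member has a benzene ring bearing five fluorines there, attached through a ring carbon. The trimethylsilyl member has a silicon bearing three methyl groups, attached through the silicon. C8 is itself an atom whose bonds change, and it is bonded to C3, one end of the breaking bond. The group therefore sits directly on a reacting atom.

Each product is an open chain. C3 is now a methylene end double-bonded to C8, which still holds the group. C8 is singly bonded to N9, and N9 is double-bonded to C7, which still holds its methyl group.

For either member a barrier is the height above the reactant at its lowest located minimum; which barrier is the lower is said only for gaps over 1.0 kcal/mol; all barriers here are electronic energies from one level, B3LYP-D3(BJ)/def2-SVP; both media are asked on one set of geometries, optimised in the gas phase.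

In the gas phase the calculation gives 32.6 kcal/mol for the pentafluorophenyl member and 31.5 kcal/mol for the trimethylsilyl member; the gap is 1.1 kcal/mol, and the lower barrier is the trimethylsilyl member's.

The pentafluorophenyl member comes to a barrier of 32.8 kcal/mol in a conductor-like polarizable continuum model of acetonitrile, the trimethylsilyl member to one of 31.8 kcal/mol; at 1.0 kcal/mol apart the two are too close to call.

The barriers move by +0.2 kcal/mol for the pentafluorophenyl member and by +0.3 kcal/mol for the trimethylsilyl member between the gas phase and the conductor-like model of acetonitrile; the trimethylsilyl member's barrier less the pentafluorophenyl member's makes a gap of -1.1 kcal/mol before the change and of -1.0 kcal/mol after, a move of 0.1 kcal/mol.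

For the 399 pairs counted in this class, which 336 reactions make up, the median size of a barrier's move is 0.4 kcal/mol, that of a gap's move 0.4 kcal/mol; 0.9 kcal/mol or less holds for eight of ten gaps; the order that is called in the gas phase, in 266 pairs, stands in the conductor-like model of acetonitrile in 248, is turned round in none and is too close to call in 18; this pair is one of those counted.

If a further pair of this class is in question, the estimate of the gap in the conductor-like model of acetonitrile is the gap in the gas phase, to within 0.9 kcal/mol in eight cases of ten; against a gap's 0.4 kcal/mol, a barrier's own median move is 0.4 kcal/mol: no more; these numbers are on the change of medium alone, not on how true the continuum model is.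

This pair's gap moves by 0.1 kcal/mol, within the 0.9 kcal/mol that eight of ten keep; and the order that is called in the gas phase cannot be called in the conductor-like model of acetonitrile.

How often such an estimate holds was counted on some computed cases of the class; for further cases it may hold less often.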